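If I keep the same geometries and change only the level of theory, what happens to the barrier of this step?

Let us begin with the drawing: `O=[c:4]1[o:7][c:2](-c2ccc(-c3ccoc3)cc2)[n:9][s:3]1>>O=[C:4]=[O:7].c1cc(-c2ccc([C:2]#[N+:9][S-:3])cc2)co1`. The ring on the left has five atoms: C4, O7, C2, N9 and S3. C4 carries an exocyclic oxygen as a carbonyl group, and its ring neighbours are O7 and S3. C2 stands between O7 and N9 and bears a phenyl ring, which carries a furan ring at its para position. N9 and S3 are bonded to each other.

Now look at the right-hand side. C4 stands with its two oxygens as carbon dioxide, and C2, N9 and S3 form a chain with the aryl group still on C2. Two bonds break, C2-O7 and S3-C4. C2-N9 is drawn as a triple bond, C4-O7 as a double bond, and N9 carries a formal plus charge, S3 a formal minus charge.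

The step drawn here, read from left to right, is a loss of carbon dioxide from a 1,3,4-oxathiazol-2-one to a nitrile sulfide.

The saddle point and the minima on both sides were optimised at B3LYP-D3(BJ)/def2-SVP, and each other level in your question is a single point on those same structures. That leaves three things open. What does going to each other level do to the barrier, in which direction and by how much? What barrier stands at each level? And what reaction energy?

One convention comes in here: energies are given in electronic energy at B3LYP-D3(BJ)/def2-SVP in the gas phase, unless something else is named, and a barrier is counted from the reactant at its lowest located minimum.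

We take the other levels in turn, one name after another. In electronic energy in the gas phase, the change from B3LYP-D3(BJ)/def2-SVP to B3LYP/6-31G(d)//B3LYP-D3(BJ)/def2-SVP moves the barrier, counted from the reactant at its lowest located minimum, by 0.6 kcal/mol, which counts as about the same. Next in line, in electronic energy in the gas phase, the change from B3LYP-D3(BJ)/def2-SVP to M06-2X/6-311+G(d,p)//B3LYP-D3(BJ)/def2-SVP raises the barrier, counted from the reactant at its lowest located minimum, by 4.3 kcal/mol. And for the last of the three, in electronic energy in the gas phase, the change from B3LYP-D3(BJ)/def2-SVP to ωB97X-D/def2-TZVP//B3LYP-D3(BJ)/def2-SVP raises the barrier, counted from the reactant at its lowest located minimum, by 7.0 kcal/mol.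

For the heights themselves, in that same order of levels, keeping the structures of the saddle point and of the minima on both sides as B3LYP-D3(BJ)/def2-SVP gave them, the barrier in electronic energy above the reactant at its lowest located minimum in the gas phase is 33.6 kcal/mol at B3LYP-D3(BJ)/def2-SVP, 34.1 kcal/mol at B3LYP/6-31G(d), 37.9 kcal/mol at M06-2X/6-311+G(d,p) and 40.6 kcal/mol at ωB97X-D/def2-TZVP.

The two sides of the step remain: the ring on the left against carbon dioxide and the nitrile sulfide on the right. The calculation puts this at a reaction energy in electronic energy between the separate, relaxed molecules of the two sides at B3LYP-D3(BJ)/def2-SVP in the gas phase that comes to 14.5 kcal/mol. Beside it stands a reaction energy in electronic energy between the separate, relaxed molecules of the two sides at B3LYP/6-31G(d)//B3LYP-D3(BJ)/def2-SVP in the gas phase that comes to 10.1 kcal/mol. Next comes a reaction energy in electronic energy between the separate, relaxed molecules of the two sides at M06-2X/6-311+G(d,p)//B3LYP-D3(BJ)/def2-SVP in the gas phase that comes to 15.4 kcal/mol. The last entry is a reaction energy in electronic energy between the separate, relaxed molecules of the two sides at ωB97X-D/def2-TZVP//B3LYP-D3(BJ)/def2-SVP in the gas phase that comes to 16.8 kcal/mol.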